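What happens to the atoms in `[O:7]1[CH:5]([CH:6]=[CH2:4])[CH:1]1[NH2:2]>>[O:7]=[CH:1]/[CH:5]=[CH:6]\[CH2:4][NH2:2]`, how high is the barrier, and what does the transition state look like?

On seeing these structures the forecaster thought that this was one rearrangement of a single molecule, in which the amino group would migrate from C1 to the terminal carbon C4 as the three-membered ring opened.

Let us lay that beside the drawing. In the reactant, C1, C5 and O7 make up a three-membered ring. C1 carries the amino group, and C5 carries a vinyl group made of C6 and C4. In the product, the chain runs from C1 through C5 and C6 to C4, the amino group stands on C4, and C1 is the carbon of a carbonyl group. So two bonds break, C5-O7 and N2-C1, and one forms, C4-N2. C1-O7 rises to a double bond, C5-C6 rises to a double bond, and C4-C6 drops to a single bond.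

How high should such a step be? The forecaster reasoned that opening the ring and making a carbonyl group and a conjugated chain would push the step on strongly. It argued that two bonds would have to break in one motion. It thought that the migrating nitrogen would have to cross the whole length of the four-carbon unit. It reasoned that no catalyst or solvent would be there to stabilise the separation of charge between the oxygen and the carbon chain. The forecaster concluded that the barrier should be what a ring opening coupled to a shift of this sort costs.

And the geometry? The forecaster pictured N2-C1 stretched past a normal single bond but not yet severed. It expected C4-N2 to lag somewhat behind that bond. The forecaster judged the transition state to be central, since bond making, bond breaking and ring opening should all be partly under way.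

With those expectations on the table, let us go through the calculation one question at a time. Take the new bond to nitrogen. The product end of the path has a C4-N2 distance of 1.45 Å at the product end of the path, and the optimised transition state has a C4-N2 distance of 2.12 Å at the transition state. The forecast of 2.25 Å for C4-N2 came out 0.13 Å too long, which counts as a hit.

The bond from nitrogen to C1 comes next. The reactant end of the path has an N2-C1 distance of 1.41 Å at the reactant end of the path, and the transition state has an N2-C1 distance of 1.50 Å at the transition state. The forecast of 2.05 Å for N2-C1 came out 0.55 Å too long. In the three-membered ring, the reactant end of the path has a C5-O7 distance of 1.43 Å at the reactant end of the path, and the transition state has a C5-O7 distance of 2.03 Å at the transition state.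

You also asked about the cost, and for that we need a convention: the level is ωB97M-V/def2-TZVP//B3LYP-D3(BJ)/def2-SVP in the gas phase and the energies are given in electronic energy, unless something else is named; a barrier is counted from the minimum at the reactant end of the path. The step as a whole has a reaction energy in electronic energy between the minima at the two ends of the path at ωB97M-V/def2-TZVP//B3LYP-D3(BJ)/def2-SVP in the gas phase that comes to -13.5 kcal/mol. For the climb itself, on the geometries optimised at B3LYP-D3(BJ)/def2-SVP, the saddle point's and those of the minima on both sides, the barrier in electronic energy above the minimum at the reactant end of the path in the gas phase comes to 48.0 kcal/mol at B3LYP-D3(BJ)/def2-SVP, 58.6 kcal/mol at M06-2X/def2-TZVP and 54.3 kcal/mol at ωB97M-V/def2-TZVP. The blind forecast of 38.0 kcal/mol for the barrier in electronic energy above the minimum at the reactant end of the path at ωB97M-V/def2-TZVP//B3LYP-D3(BJ)/def2-SVP in the gas phase came out 16.3 kcal/mol too low.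

That leaves the look of the transition state. The charges are IAO charges and the bond orders are of Wiberg's kind, in the IAO basis, at B3LYP-D3(BJ)/def2-SVP. The bonds that form and break carry C4-N2 with a bond order of 0.39 at the transition state, C5-O7 with a bond order of 0.35 and N2-C1 with a bond order of 0.90. The bonds of the carbon chain and the bond to oxygen carry C4-C6 with a bond order of 1.38, C5-C6 with a bond order of 1.50 and C1-O7 with a bond order of 1.13. The oxygen atom carries a charge of -0.41 e on O7 at the reactant end of the path, against a charge of -0.58 e on O7 at the transition state. The nitrogen atom carries a charge of -0.52 e on N2 at the reactant end of the path, against a charge of -0.42 e on N2 at the transition state.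

How far has each bond come? C4-N2 stands at 37% of its change in bond order, and C5-O7 stands at 67% of its change in bond order. N2-C1 stands at 18% of its change in bond order. By this measure, the guess that C4-N2 would lag behind N2-C1 does not hold. At the transition state, C5-O7 is further along than C4-N2, and C5-O7 is further along than N2-C1 at the transition state. Along the path N2-C1 lags behind C5-O7, and the path has a single stage. The three forming and breaking bonds have made 41% of their change in bond order on average at the transition state. The blind forecast that the transition state would be central holds: the transition state is central.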